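`O=[C:8]=[CH:9]Cl.COC(C[CH:6]=[O:1])OC`

Two new bonds have to be made here: C9-C6 and C8-O1. C9-C8 drops to a single bond, and C6-O1 drops to a single bond. The partners are the ketene `O=[C:8]=[CH:9]Cl`, with its chlorine on C9, and the aldehyde `COC(C[CH:6]=[O:1])OC`, whose carbon C6 is joined through one methylene group to a carbon bearing two methoxy groups. The product `COC(C[C@H:6]1[O:1][C:8](=O)[C@@H:9]1Cl)OC` carries a four-membered ring with one oxygen in it, and the chlorine stays on C9.

Before planning around this step, I want two answers. How high is the barrier, and how much energy comes out? And how far does each figure differ when the same structures go to another level?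

The saddle point and the minima on both sides were optimised at B3LYP-D3(BJ)/def2-SVP in gas phase, and every other level here is a single point on those geometries. Energies are given in electronic energy at B3LYP-D3(BJ)/def2-SVP in the gas phase, unless something else is named, and a barrier is counted from the separated molecules. The starting figure for this step is a barrier of 10.1 kcal/mol in electronic energy above the separated molecules at B3LYP-D3(BJ)/def2-SVP in the gas phase. The calculation also finds a reaction energy in electronic energy between the separate, relaxed molecules of the two sides at B3LYP-D3(BJ)/def2-SVP in the gas phase that comes to -39.8 kcal/mol.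

Take next the level that uses the same basis set. On the same geometries it returns a barrier of 8.2 kcal/mol in electronic energy above the separated molecules at PBE0-D3(BJ)/def2-SVP//B3LYP-D3(BJ)/def2-SVP in the gas phase. For the whole step it has a reaction energy in electronic energy between the separate, relaxed molecules of the two sides at PBE0-D3(BJ)/def2-SVP//B3LYP-D3(BJ)/def2-SVP in the gas phase that comes to -47.6 kcal/mol. What is the shift? Set against B3LYP-D3(BJ)/def2-SVP, PBE0-D3(BJ)/def2-SVP//B3LYP-D3(BJ)/def2-SVP lowers the barrier, counted from the separated molecules, by 1.8 kcal/mol, both in electronic energy in the gas phase.

Then comes a pair of levels that differ in basis set. The first of the pair yields a barrier of 13.5 kcal/mol in electronic energy above the separated molecules at M06-2X/6-31G(d)//B3LYP-D3(BJ)/def2-SVP in the gas phase. Its figure for the whole step is a reaction energy in electronic energy between the separate, relaxed molecules of the two sides at M06-2X/6-31G(d)//B3LYP-D3(BJ)/def2-SVP in the gas phase that comes to -44.4 kcal/mol. And its shift? Set against B3LYP-D3(BJ)/def2-SVP, M06-2X/6-31G(d)//B3LYP-D3(BJ)/def2-SVP raises the barrier, counted from the separated molecules, by 3.4 kcal/mol, both in electronic energy in the gas phase. The second of the pair yields a barrier of 16.9 kcal/mol in electronic energy above the separated molecules at M06-2X/def2-TZVP//B3LYP-D3(BJ)/def2-SVP in the gas phase. For the whole step, it has a reaction energy in electronic energy between the separate, relaxed molecules of the two sides at M06-2X/def2-TZVP//B3LYP-D3(BJ)/def2-SVP in the gas phase that comes to -38.5 kcal/mol. What is the shift this time? Set against B3LYP-D3(BJ)/def2-SVP, M06-2X/def2-TZVP//B3LYP-D3(BJ)/def2-SVP raises the barrier, counted from the separated molecules, by 6.8 kcal/mol, both in electronic energy in the gas phase.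

That leaves one more level. On the same geometries it returns a barrier of 16.4 kcal/mol in electronic energy above the separated molecules at ωB97X-D/6-311+G(d,p)//B3LYP-D3(BJ)/def2-SVP in the gas phase. The whole step stands at a reaction energy in electronic energy between the separate, relaxed molecules of the two sides at ωB97X-D/6-311+G(d,p)//B3LYP-D3(BJ)/def2-SVP in the gas phase that comes to -40.3 kcal/mol. And the shift for this last one? Set against B3LYP-D3(BJ)/def2-SVP, ωB97X-D/6-311+G(d,p)//B3LYP-D3(BJ)/def2-SVP raises the barrier, counted from the separated molecules, by 6.3 kcal/mol, both in electronic energy in the gas phase.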